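`Br[C:3]#[N+:8][O-:6].COC(=O)[C:2]1=[CH:5]CCC1=O`

Which bonds change in this step, and what stands at the reacting atoms?

Start with the drawing, where a bromine sits on C3 and a methyl ester group on C2, next to a ring ketone: `Br[C:3]#[N+:8][O-:6].COC(=O)[C:2]1=[CH:5]CCC1=O>>COC(=O)[C@@:2]12C(=O)CC[C@@H:5]1[O:6][N:8]=[C:3]2Br`. The step drawn here, read from left to right, is a 1,3-dipolar cycloaddition of a nitrile oxide to an alkene.

The nitrile oxide is `[O-:6][N+:8]#[C:3]Br`. Its C3 carries the bromine and is triply bonded to N8; N8 bears a formal plus charge and is bonded to O6, which bears a formal minus charge. The alkene is `COC(=O)[C:2]1=[CH:5]CCC1=O`, a five-membered carbocycle with its double bond between C2 and C5. C2 holds the ester group and is also bonded to the ketone carbon of the ring, while C5 holds one hydrogen and is bonded to a ring methylene. Two bonds form, C3-C2 and O6-C5, and a new five-membered ring of C2, C3, N8, O6 and C5 closes in the product `COC(=O)[C@@:2]12C(=O)CC[C@@H:5]1[O:6][N:8]=[C:3]2Br`, fused to the carbocycle along C2-C5. C2-C5 drops to a single bond, and C3-N8 is a double bond in the product. N8 and O6 carry no formal charge there, and C2 and C5 are drawn as stereocentres.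

A solvent model enters by single points alone, on the geometries optimised in the gas phase; all barriers rest on electronic energies from B3LYP-D3(BJ)/def2-SVP; as its zero a barrier has the separated molecules. In the gas phase this step's barrier is 2.2 kcal/mol; in a conductor-like polarizable continuum model of acetonitrile it is 4.8 kcal/mol: a change of +2.6 kcal/mol. Among the steps counted for the class, 1,540 in all, the median of the shifts is +1.6 kcal/mol, and +0.8 kcal/mol to +3.0 kcal/mol is the span of eight in ten; this step, itself counted, lies within that span. Should a further step of the class come up, the estimate of the barrier in the conductor-like model of acetonitrile is the value in the gas phase plus 1.6 kcal/mol, in most cases within 1.4 kcal/mol, the farthest that the span runs from its median; the margin is on the shift alone, not on how true the continuum model is; more than half of the median shift is margin here (1.4 kcal/mol of 1.6 kcal/mol): the direction carries to a further step, the size much less so. On the present step 2.2 kcal/mol plus 1.6 kcal/mol comes out at 3.8 kcal/mol, beside 4.8 kcal/mol computed in the conductor-like model of acetonitrile, a distance of 1.0 kcal/mol, inside the margin; without the 1.6 kcal/mol of the rule the gap is 2.6 kcal/mol.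

How often such an estimate holds was counted on some computed cases of the class; for further cases it may hold less often.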